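Let us start with what we can draw, taking the oxazol-2-yl member as the reaction on the board: `CO[c:7]1o[cH:4][cH:8][cH:5]1.c1coc([CH:1]=[O:3])n1>>CO[C@:7]12O[C@H:4]([CH:8]=[CH:5]1)[O:3][C@@H:1]2c1ncco1`. In the furan `CO[c:7]1o[cH:4][cH:8][cH:5]1`, C7 carries the methoxy group and the ring oxygen, and C4 is the other ring carbon bonded to that oxygen. The aldehyde `c1coc([CH:1]=[O:3])n1` has its oxazol-2-yl ring directly on C1. The second member keeps the same furan and puts a 2-chlorophenyl group in that place, as in `Clc1ccccc1[CH:1]=[O:3]`. The one change we have made sits on C1, an atom that gains a bond.

Two bonds form, C7-C1 and C4-O3. C1-O3 drops to a single bond. Around the furan ring, C5-C8 rises to a double bond, while C7-C5 and C8-C4 drop to single bonds.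

What is open? How high is the barrier with each group on C1, and where does each reaction end? We need energies now. What follows is electronic energy at ωB97M-V/def2-TZVP on geometries from B3LYP-D3(BJ)/def2-SVP in the gas phase, with each barrier counted from the separated molecules, wherever nothing else is named. For the change we have made, going from the 2-chlorophenyl member to the oxazol-2-yl member lowers the barrier in electronic energy above the separated molecules at ωB97M-V/def2-TZVP//B3LYP-D3(BJ)/def2-SVP in the gas phase by 2.5 kcal/mol, from 23.2 kcal/mol to 20.7 kcal/mol.

Now we look at each transition state. In both members the reacting atoms form a ring of six atoms, and both are endo. By bond order is meant the Wiberg bond order in the IAO basis, by charge the IAO charge, at B3LYP-D3(BJ)/def2-SVP. We begin at C1, the atom that carries the group, with C7-C1, and then turn to C4-O3, at the oxygen of the same aldehyde. How far has each new bond come, and what charge sits on C7, C4, C1 and O3? The two members are about the same in the share of its change in bond order that C7-C1 has made, the share of its change in bond order that C4-O3 has made, the charge on C7, the charge on C4, the charge on C1 and the charge on O3, all at the transition state. Looking at the pair of new bonds, at the transition state of the 2-chlorophenyl member, C7-C1 and C4-O3 are about equally far along. As for the place of the saddle point along the path, the transition state is central in both members.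

Then we come to where the step ends, with `CO[C@]12C=C[C@H](O[C@@H]1c1ncco1)O2` on one board and `CO[C@@]12C=C[C@@H](O[C@H]1c1ccccc1Cl)O2` on the other. For these two products, the reaction energy in electronic energy between the separate, relaxed molecules of the two sides at ωB97M-V/def2-TZVP//B3LYP-D3(BJ)/def2-SVP in the gas phase for the 2-chlorophenyl member, -0.2 kcal/mol, is higher than that for the oxazol-2-yl member, -1.4 kcal/mol.

We close by returning to the barrier: the barrier in electronic energy above the separated molecules at B3LYP-D3(BJ)/def2-SVP in the gas phase for the oxazol-2-yl member, 19.7 kcal/mol, is lower than that for the 2-chlorophenyl member, 21.2 kcal/mol.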